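Which groups sit on or next to the reacting atoms in `C/[N+:8]([O-:6])=[CH:7]/c1ccc(Cl)cc1.CC(=O)[C:5]#[CH:2]>>CC(=O)[C:5]1=[CH:2][C@H:7](c2ccc(Cl)cc2)[N:8](C)[O:6]1`? On the left stand two molecules. In the nitrone `C/[N+:8]([O-:6])=[CH:7]/c1ccc(Cl)cc1`, C7 bears one hydrogen and a phenyl ring with a chlorine at its para position. N8 bears a methyl group, is doubly bonded to C7, and carries a positive formal charge, while O6, bonded to N8, carries the negative one. In the alkyne `CC(=O)[C:5]#[CH:2]`, C5 and C2 are the two carbons of the triple bond: C5 bears an acetyl group, and C2 is the terminal carbon, with one hydrogen.

As drawn, from left to right, this step is a 1,3-dipolar cycloaddition of a nitrone to an alkyne.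

What stands on the right? There is one molecule, `CC(=O)[C:5]1=[CH:2][C@H:7](c2ccc(Cl)cc2)[N:8](C)[O:6]1`, and it bears no formal charges. Its ring has five atoms: O6, C5, C2, C7 and N8. C7 is drawn there as a stereocentre, with its configuration specified.

Which bonds are new? Two bonds form: C7-C2 joins the former nitrone carbon to the terminal alkyne carbon, and O6-C5 joins the nitrone oxygen to the alkyne carbon that bears the acetyl group. That acetyl group now stands on a ring carbon directly bonded to O6.

Which bonds are gone? No pair of bonded atoms comes apart entirely. C7-N8 drops to a single bond. C2-C5, a triple bond on the left, is a double bond on the right, inside the ring.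

The energies are electronic, in the gas phase; both levels are run on one set of geometries, from B3LYP-D3(BJ)/def2-SVP; by reaction energy is meant the difference between the separate, relaxed molecules of the two sides. This step's reaction energy is -46.2 kcal/mol at M06-2X/def2-TZVP and -49.5 kcal/mol at ωB97M-V/def2-TZVP: the reaction energy shifts by -3.3 kcal/mol. For this class (416 counted steps), the same change of level shifts the reaction energy by -2.8 kcal/mol in the median, by -3.7 kcal/mol to -1.9 kcal/mol in eight of ten; among those counted, this step lies inside that span. Given a further step of the class, take 2.8 kcal/mol off its reaction energy at M06-2X/def2-TZVP to estimate the one at ωB97M-V/def2-TZVP, give or take 0.9 kcal/mol (how far the span above reaches from its median); it is the shift's spread that the margin measures: how near either level comes to the true value is another matter. For this step the rule yields -46.2 kcal/mol less 2.8 kcal/mol, that is -49.0 kcal/mol; at ωB97M-V/def2-TZVP the calculation gives -49.5 kcal/mol; the difference, 0.5 kcal/mol, is inside the margin.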